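The bonds to be made and broken are read off the drawn reaction, `COC(OC)[C:4](/[CH:5]=[N:2]/C)=[N+:9]=[N-:7]>>COC(OC)[c:4]1[cH:5][n:2](C)[n:7][n:9]1`. The step drawn here, read from left to right, is a ring closure of an alpha-diazoimine to a 1,2,3-triazole. The new bond is N2-N7, which joins the imine nitrogen to the terminal nitrogen of the diazo group, and no bond breaks outright in the drawing. N2-C5 and C4-N9 drop to single bonds, and C5-C4 rises to a double bond. The reactant is an open chain. Its C4 carries the diazo group, which runs through N9 to the terminal N7, with a formal plus charge on N9 and a formal minus charge on N7. C4 is also bonded to C5, the imine carbon, which bears one hydrogen and is doubly bonded to N2. A methyl group stands on N2. C4 further bears a dimethoxymethyl group, a carbon with one hydrogen and two methoxy groups. The product is a neutral molecule with no formal charges, built on a five-membered ring of two carbons and three nitrogens. In that ring, N2 is bonded to C5 and N7, N7 is bonded to N9, and N9 is bonded to C4. N7 bears no substituent in either structure. Electronic energies in the gas phase are used throughout; reaction energies are differences between the reactant and the product, each at its lowest located minimum; both levels are run on one set of geometries, from B3LYP-D3(BJ)/def2-SVP. This step's reaction energy is -25.8 kcal/mol at M06-2X/def2-TZVP and -28.2 kcal/mol at ωB97M-V/def2-TZVP; that is a shift of -2.4 kcal/mol. Within the class, over 92 counted steps, the shift has a median of -2.4 kcal/mol, eight of ten from -2.9 kcal/mol to -1.8 kcal/mol; this step, one of those counted, lies inside that span. With a further step of this class in hand, take 2.4 kcal/mol off its reaction energy at M06-2X/def2-TZVP to estimate the one at ωB97M-V/def2-TZVP, usually to within 0.6 kcal/mol (how far that span reaches from its median); it is the shift's spread that the margin measures: how near either level comes to the true value is another matter. On this step -25.8 kcal/mol less 2.4 kcal/mol gives -28.2 kcal/mol, which is the value computed at ωB97M-V/def2-TZVP to the tenth.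

How often such an estimate holds was counted on some computed cases of the class; for further cases it may hold less often.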